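`CC(C)CC[C:6]1(F)[N:8]=[N:2]1>>CC(C)CC[C:6]F.[N:8]#[N:2]`

`N#CC[C:6]1([F:9])[N:8]=[N:2]1>>N#CC[C:6][F:9].[N:8]#[N:2]`

Taken from left to right as drawn, the one reaction is a loss of dinitrogen from a diazirine to a carbene and so is the other.

The isobutyl member and the cyano member both start from a three-membered ring with a fluorine and a methylene carbon on its one ring carbon. The ring atoms are C6, N2 and N8, and C6 is the carbon that bears the fluorine. Each left-hand side is one molecule. Each right-hand side is two: the carbene, where C6 keeps its fluorine and its methylene carbon and has no other neighbour, and a free molecule of dinitrogen made of N2 and N8. In both members C6-N8 and C6-N2 break, and the ring is gone. N8-N2 is drawn double on the left-hand side and triple on the right-hand side. The one group that is changed hangs on the methylene carbon: isobutyl in the isobutyl member, cyano in the cyano member. On both sides of each reaction, that methylene carbon separates the group from C6.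

Reaction energies are ranked with their signs, the more negative being the lower, and not ranked at 1.0 kcal/mol or less apart; for both members the reaction energy is taken between the separate, relaxed molecules of the two sides, right-hand side less left-hand side; the same structures, those optimised in the gas phase, are used in both media; neither the kind of energy nor the level changes: each number is an electronic reaction energy at B3LYP-D3(BJ)/def2-SVP.

In the gas phase the reaction energy of the isobutyl member is 14.2 kcal/mol and that of the cyano member 12.1 kcal/mol; the cyano member's reaction energy is the lower of the two, by 2.1 kcal/mol.

The reaction energies in a conductor-like polarizable continuum model of acetonitrile are 12.4 kcal/mol (the isobutyl member) and 10.6 kcal/mol (the cyano member); the difference comes to 1.8 kcal/mol, and the lower value belongs to the cyano member.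

The difference, the cyano member's reaction energy less the isobutyl member's, is what a formal exchange would cost or give: the cyano member's reaction forwards together with the isobutyl member's backwards.

The isobutyl member's reaction energy shifts by -1.8 kcal/mol between the gas phase and the conductor-like model of acetonitrile; the cyano member's shifts by -1.5 kcal/mol: the difference goes from -2.1 kcal/mol to -1.8 kcal/mol, a change of 0.3 kcal/mol.

For 75 pairs from 57 reactions of the class, a pair's difference changes by a median of 0.3 kcal/mol, against 1.6 kcal/mol for a reaction energy alone, both as sizes; in eight pairs out of ten the change is 0.5 kcal/mol or less; a lower member can be named in the gas phase in 55 pairs: in the conductor-like model of acetonitrile the same member is lower in 53, the other in none, and the call is too close in 2; this pair was itself counted.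

Given a further pair from this class, carry the difference in the gas phase over unchanged; eight times out of ten the difference in the conductor-like model of acetonitrile lies within 0.5 kcal/mol of that; in 53 of the 55 ranked pairs the lower member stays the same; the 0.3 kcal/mol of a difference compares with 1.6 kcal/mol for a reaction energy on its own: at least double; the accuracy of the continuum model is not what these counts test.

For this pair the rule is off by 0.3 kcal/mol, a miss within the 0.5 kcal/mol that covers eight pairs in ten; the cyano member stays the lower member, in the gas phase and in the conductor-like model of acetonitrile.

How often such an estimate holds was counted on some computed cases of the class; for further cases it may hold less often.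

The gas-phase reaction energies are better taken from ωB97M-V/def2-TZVP, which on the same geometries gives +8.0 kcal/mol for the isobutyl member and +5.9 kcal/mol for the cyano member.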